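`CCC(C)=[C:3]=[O:6].C[C:4](F)=[C:9]=O`

C4-C3 and C9-O6 are the bonds that have to be made in `CCC(C)=[C:3]=[O:6].C[C:4](F)=[C:9]=O>>CC/C(C)=[C:3]1\[O:6][C:9](=O)[C@:4]1(C)F`. As drawn, from left to right, this step is a [2+2] cycloaddition of two ketenes to a 4-alkylidene beta-lactone (the diketene type). On the left stand two ketenes. In the one, C3 is the central ketene carbon, double-bonded to O6 and to a carbon that bears an ethyl group and a methyl group. In the other, C9 is the central ketene carbon, double-bonded to its own oxygen and to C4, and C4 bears a methyl group and a fluorine atom. On the right stands a single molecule with a four-membered ring of C3, O6, C9 and C4. The new bond C4-C3 joins the fluorine-bearing carbon to the central carbon of the other ketene, and the new bond C9-O6 joins the central carbon of the fluorinated ketene to the oxygen of the other. C4-C9 drops to a single bond, and C3-O6 drops to a single bond. C9 is a carbonyl carbon of the ring. C3 has an exocyclic double bond, and the drawing gives that bond a defined geometry. C4, with four different substituents, is a stereocentre drawn as one configuration. The two levels differ in how the energy is computed, not in the structures: the geometries are those of B3LYP-D3(BJ)/def2-SVP; electronic energies in the gas phase are used throughout; each reaction energy is taken between the separate, relaxed molecules of the two sides. For this step the calculation gives a reaction energy of -44.1 kcal/mol at B3LYP-D3(BJ)/def2-SVP and of -37.9 kcal/mol at B3LYP-D3(BJ)/def2-TZVP; the shift is +6.2 kcal/mol. Among the 134 steps counted for this class, the same change of level shifts the reaction energy by +6.4 kcal/mol in the median, by +5.9 kcal/mol to +7.2 kcal/mol in eight of ten; this step is not among those counted; it lies inside that span. Given a further step of the class, add 6.4 kcal/mol to its reaction energy at B3LYP-D3(BJ)/def2-SVP to estimate the one at B3LYP-D3(BJ)/def2-TZVP; 0.8 kcal/mol is the margin (how far that span reaches from its median); the margin tells how well the one level can stand in for the other in this class, not how accurate either is. For this step the rule yields -44.1 kcal/mol plus 6.4 kcal/mol, that is -37.7 kcal/mol; the value computed at B3LYP-D3(BJ)/def2-TZVP is -37.9 kcal/mol, a gap of 0.2 kcal/mol, inside the margin. For steps of this kind the more reliable ωB97M-V/def2-TZVP puts the reaction energy about 7 kcal/mol lower than B3LYP-D3(BJ)/def2-TZVP does, which would make it about -45 kcal/mol for this step.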